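`F[C:6]([CH:5]=[CH2:1])=[CH2:7].O=C/[CH:9]=[CH:3]/Cl`

Both reactions join the same diene, `[CH2:1]=[CH:5][C:6](=[CH2:7])F`, whose fluorine sits on C6, next to the terminal carbon C7. Each dienophile has an aldehyde group on C9 and a second group on C3: chlorine in the chloro member, `O=C/[CH:9]=[CH:3]/Cl`, and the trifluoromethyl group in the trifluoromethyl member, `O=C/[CH:9]=[CH:3]/C(F)(F)F`. Two bonds form, C1-C3 and C7-C9, so the group that varies stands on an atom that gains a bond. C5-C6 rises to a double bond, while C1-C5, C6-C7 and C3-C9 drop to single bonds.

The forecaster reasoned that the shared aldehyde group would leave the comparison to what each group does at C3. It reasoned that the trifluoromethyl group would withdraw strongly through the sigma framework with no lone pair to push back into the double bond. The forecaster expected the chlorine to withdraw as well, but its lone pairs would donate into the double bond and partly cancel that activation. On electronic grounds the trifluoromethyl dienophile should then react with the lower barrier. The size of the trifluoromethyl group close to the forming C1-C3 bond was expected to eat into that advantage without overturning it, and the forecaster concluded that a gap would remain between the two barriers.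

What follows is electronic energy at ωB97M-V/def2-TZVP on geometries from B3LYP-D3(BJ)/def2-SVP in the gas phase wherever nothing else is named, with each barrier counted from the separated molecules. The blind forecast that the trifluoromethyl member would have the lower barrier holds: the barrier in electronic energy above the separated molecules at ωB97M-V/def2-TZVP//B3LYP-D3(BJ)/def2-SVP in the gas phase for the chloro member, 19.0 kcal/mol, is higher than that for the trifluoromethyl member, 14.9 kcal/mol. On the gap itself, the blind forecast of 1.5 kcal/mol for the gap by which the trifluoromethyl member would lie below the other, both barriers taken in electronic energy above the separated molecules at ωB97M-V/def2-TZVP//B3LYP-D3(BJ)/def2-SVP in the gas phase, came out 2.6 kcal/mol too small. Between the two members, the barrier in electronic energy above the separated molecules at ωB97M-V/def2-TZVP//B3LYP-D3(BJ)/def2-SVP in the gas phase of the chloro member lies 4.1 kcal/mol above that of the trifluoromethyl member.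

The transition states come next. Bond orders are Wiberg bond orders in the IAO basis, at B3LYP-D3(BJ)/def2-SVP. The varied group stands on C3. The bond to ask about next is C1-C3, the one that C3 gains. C1-C3 at the transition state of the chloro member, 2.08 Å, is shorter than that bond at the transition state of the trifluoromethyl member, 2.13 Å. The other new bond, C7-C9, joins the aldehyde-bearing carbon to the diene end beside the fluorine. Each member's two distances can now be read against each other, beginning with the chloro member. C7-C9 at the transition state of the chloro member, 2.45 Å, is longer than C1-C3, 2.08 Å, and at the transition state of the chloro member, C1-C3 is further along than C7-C9. The trifluoromethyl member has its own pair of distances. C1-C3 at the transition state of the trifluoromethyl member, 2.13 Å, is shorter than C7-C9, 2.45 Å. Across the pair, the two members are about the same in the C7-C9 distance, the mean share of their change in bond order that the two forming bonds have made and the synchronicity, all at the transition state. The transition state is early in both members.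

The step ends in a six-membered ring carrying the fluorine on C6 and the varied group on C3. The reaction energy in electronic energy between the separate, relaxed molecules of the two sides at ωB97M-V/def2-TZVP//B3LYP-D3(BJ)/def2-SVP in the gas phase for the chloro member, -47.1 kcal/mol, is higher than that for the trifluoromethyl member, -49.4 kcal/mol. A second pair of barriers closes the comparison. The barrier in electronic energy above the separated molecules at B3LYP-D3(BJ)/def2-SVP in the gas phase for the trifluoromethyl member, 7.5 kcal/mol, is lower than that for the chloro member, 12.1 kcal/mol.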